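Notes to self on the amino shift in `C/[C:9](N)=[N+:3](\[O-:6])[NH2:2]>>C[C:9](N)([NH2:2])[N:3]=[O:6]`. What sits where in the reactant `C/[C:9](N)=[N+:3](/[NH2:2])[O-:6]`: C9 carries a methyl group and an amino group and is drawn with a double bond to N3. N3 has the formal positive charge and holds two substituents besides C9, the oxide oxygen O6 with its formal negative charge and the amino group N2. In the product `C[C:9](N)([NH2:2])[N:3]=[O:6]` the amino group N2 sits on C9, which now has a methyl group and two amino groups, and N3 is a nitroso nitrogen.

Bookkeeping between the two pictures. C9-N2 forms. N2-N3 breaks. C9-N3 drops to a single bond, and N3-O6 rises to a double bond. N2, N3 and C9 are the reacting atoms, so the transition state is a ring of three atoms with N2 bridging the other two.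

What would one guess from the drawings alone? The forecaster reasoned that a bridging nitrogen holding partial bonds to two centres in a small ring should be costly. It reasoned also that the positive charge on N3 and the push from the amino group on C9 should weaken the nitrogen-nitrogen bond and help the carbon accept N2. The forecaster expected the bridging nitrogen to sit closer to N3 than to C9. The forecaster argued that the nitrogen-nitrogen single bond is short to begin with, so that its stretch should cost more bond order than the new carbon-nitrogen bond has won.

Now the geometry of the saddle point. The calculation gives 2.17 Å for C9-N2 and 1.84 Å for N2-N3 at the transition state. For the forming bond, the forecast of 1.85 Å for C9-N2 came out 0.32 Å too short. For the breaking bond, the forecast of 1.75 Å for N2-N3 came out 0.09 Å too short, which counts as a hit.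

How far has each bond come? A convention is needed here: charges are IAO charges and bond orders are Wiberg bond orders in the IAO basis, at B3LYP-D3(BJ)/def2-SVP on the data set's geometries. The calculation finds C9-N2 with a bond order of 0.19 at the transition state and N2-N3 with a bond order of 0.56. As shares of the change between reactant and product: C9-N2 has made 17% of its change in bond order, and N2-N3 has made 49% of its change in bond order. On the comparison of the two: the blind forecast that N2-N3 would be further along than C9-N2 at the transition state holds: N2-N3 is further along than C9-N2 at the transition state. The two other changing bonds of the ring region come out as C9-N3 with a bond order of 1.14 at the transition state and N3-O6 with a bond order of 1.37. Where does the saddle point stand as a whole? On average the two forming and breaking bonds stand at 33% of their change in bond order, and this is an early transition state. How evenly the bonds share the change is given by a synchronicity of 0.52 at the transition state.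

Where is the charge while N2 bridges? The calculation puts N2 with a charge of -0.58 e at the transition state and C9 with a charge of 0.37 e, with N3 with a charge of 0.01 e.

Only now the energies. Convention for these notes: unless something else is named, an energy here is an electronic energy at B3LYP-D3/TZVP in the gas phase, and a barrier is counted from the reactant as the data set optimised it on its own. The energies are the RGD1 data set's own, at B3LYP-D3/TZVP; the set assigned the saddle point to this reaction with a trained classifier and reports no path followed from it at a DFT level; bond orders and charges are ours, at B3LYP-D3(BJ)/def2-SVP on the data set's geometries. For the shift the calculation gives a 41.4 kcal/mol barrier in electronic energy at B3LYP-D3/TZVP in the gas phase (above the reactant as the data set optimised it on its own). On the height of the barrier: the blind forecast of 38.0 kcal/mol for the barrier in electronic energy at B3LYP-D3/TZVP in the gas phase (above the reactant as the data set optimised it on its own) came out 3.4 kcal/mol too low. For the two sides the calculation gives a reaction energy of -4.2 kcal/mol in electronic energy at B3LYP-D3/TZVP in the gas phase (between the molecules of the two sides, each as the data set optimised it on its own). For the way back the calculation gives a reverse barrier of 45.6 kcal/mol in electronic energy at B3LYP-D3/TZVP in the gas phase (above the product as the data set optimised it on its own).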